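`[CoH:1]<-1(<-[CH2:5]=[CH:3]1[C@](C)(CCC=C(C)C)/C=C/c1ccc2c(c1)[nH]c(=O)o2)(<-[C-]#[O+])(<-[C-:6]#[O+])<-[P:2](C)(C)C`

Both sides of the step carry the same quaternary carbon on C3: it bears a methyl group, a chain capped by a dimethyl-substituted alkene, and an alkenyl arm ending in a fused benzoxazolone ring system, whose carbamate ring keeps its nitrogen-bound hydrogen. The bond changes are confined to the metal and the alkene beside that quaternary carbon: `[CoH:1]<-1(<-[CH2:5]=[CH:3]1[C@](C)(CCC=C(C)C)/C=C/c1ccc2c(c1)[nH]c(=O)o2)(<-[C-]#[O+])(<-[C-:6]#[O+])<-[P:2](C)(C)C>>[Co:1]([C@@H:3]([C@](C)(CCC=C(C)C)/C=C/c1ccc2c(c1)[nH]c(=O)o2)[CH3:5])(<-[C-:6]#[O+])(<-[P:2](C)(C)C)<-[C-]#[O+]`. What happens here is an insertion of an alkene into a cobalt-hydrogen bond that gives the branched alkyl. In the starting complex Co1 bears trimethylphosphine and two carbon monoxide ligands. Besides these, the metal holds H1 as a hydride and the alkene C3-C5 side-on, with C5 as the methylene end and C3 as the end bearing the quaternary carbon. In the product drawing, C3 stands bonded to Co1 as an alkyl carbon, and C5 has become a methyl group carrying the former H1. C5-H1 forms while Co1-H1 and Co1-C5 turn into an agostic contact. The energies and coordinates rest on a neural network potential, OrbMol v2; OrbMol v2 aims to copy ωB97M-V/def2-TZVPD, and a small network taught at this level on similar steps corrected energies and geometries alike.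

The drawing leaves several matters open. How does the alkene lie against the metal-hydrogen bond before and during the transfer? At the start the alkene lies across the line from Co1 to H1, and at the transition state it is still partly turned. Where does the phosphine stand relative to the moving hydrogen? On Co1, P2 starts beside H1, and at the end it still stands beside H1. Does the metal let go of the transferred hydrogen and of C5 once the alkyl has formed? The drawing leaves it out, but at the end H1 and C5 are still held by Co1, an agostic contact. Which arrangements of the ligands around the metal are in view? One arrangement of the ligands was computed. Which spin state does the complex take? The complex was taken as a singlet at all three points. What of the side-chain alkene and the carbamate ring? No other reactive group of the molecule was tested. Where does the complex come from? This is one step of the cycle, from a complex taken as formed.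

The shape at the three points can now be read in turn, beginning with the moving hydrogen. C5-H1 is 1.63 Å at the transition state and 1.16 Å in the second minimum, and at the transition state Co1-H1 is 1.50 Å; it is 1.47 Å in the first minimum and 1.75 Å in the second minimum. Co1-C5 stands at 2.07 Å at the transition state, against 2.05 Å in the first minimum and 2.20 Å in the second minimum. The former alkene bond follows: in the first minimum C3-C5 is 1.40 Å, at the saddle point 1.41 Å, in the second minimum 1.50 Å. C6 is the carbon of a carbonyl ligand that stays on the metal. At the saddle point Co1-C3 is 2.04 Å, in the second minimum 1.95 Å, and Co1-C6 is 1.80 Å in the first minimum, 1.77 Å at the saddle and 1.77 Å in the second minimum. The atoms Co1, C3, C5 and H1 together form a ring at the transition state. The angle C3-Co1-H1 measures 84° at the saddle point, and the angle Co1-H1-C5 is 83° in the transition structure.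

The measure is gas-phase electronic energy, from the starting form. This step has an 11.5 kcal/mol barrier. The path began from one initial conformer. The second minimum sits 2.4 kcal/mol above the first, which leaves 9.1 kcal/mol for the reverse step. Zero-point energy is left out of the electronic energies, while a hydrogen moves in this step. The calculation did not choose which carbon ends on cobalt; the drawing set it.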